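Student: How high is the barrier for this cycloaddition, and how much does the number depend on the level at which it is evaluated?

Tutor: Let us begin with the two molecules as drawn. The diene `C[C:2]1=[CH:9]C[CH:3]=[CH:1]1` is a five-membered carbon ring whose two double bonds are C9-C2 and C1-C3. C2 bears a methyl group, and a ring methylene group links C9 to C3. The partner `O=C[C:8](Cl)=[CH2:7]` has one carbon-carbon double bond, C8-C7. C8 bears both a chlorine atom and the aldehyde group, while C7 is a plain methylene end.

Now read the product, `C[C:2]1=[CH:1][C@@H:3]2C[C@H:9]1[C@:8](Cl)(C=O)[CH2:7]2`. Two new bonds appear: C9-C8 forms and C3-C7 forms. Inside the diene, C2-C1 rises to a double bond, while C9-C2 drops to a single bond and C1-C3 drops to a single bond. C8-C7 drops to a single bond as well. The methyl-bearing C2 therefore sits next to C9, the atom that joins the carbon carrying chlorine and the aldehyde group. At the saddle point the reacting atoms form a ring of six atoms, and its shape is endo, with the aldehyde's carbonyl group s-cis to the reacting C8-C7 double bond.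

What does the climb to that saddle point cost, and what does the step give back? A word on conventions comes before any energy: what follows is electronic energy at B3LYP-D3(BJ)/def2-SVP in the gas phase wherever nothing else is named, with each barrier counted from the separated molecules. The saddle point and the minima on both sides were optimised there, and every other level is a single point on those geometries. At the geometry's own level the calculation finds a barrier of 2.4 kcal/mol in electronic energy above the separated molecules at B3LYP-D3(BJ)/def2-SVP in the gas phase. The product side comes with a -30.2 kcal/mol reaction energy in electronic energy between the separate, relaxed molecules of the two sides at B3LYP-D3(BJ)/def2-SVP in the gas phase.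

What happens to the number when only the basis set is exchanged? The answer is a barrier of 6.8 kcal/mol in electronic energy above the separated molecules at B3LYP-D3(BJ)/def2-TZVP//B3LYP-D3(BJ)/def2-SVP in the gas phase. As for the difference, in electronic energy in the gas phase, the change from B3LYP-D3(BJ)/def2-SVP to B3LYP-D3(BJ)/def2-TZVP//B3LYP-D3(BJ)/def2-SVP raises the barrier, counted from the separated molecules, by 4.3 kcal/mol.

Next come the two levels of the second family of names. One of them yields a barrier of 7.2 kcal/mol in electronic energy above the separated molecules at ωB97X-D/def2-SVP//B3LYP-D3(BJ)/def2-SVP in the gas phase, and in electronic energy in the gas phase, the change from B3LYP-D3(BJ)/def2-SVP to ωB97X-D/def2-SVP//B3LYP-D3(BJ)/def2-SVP raises the barrier, counted from the separated molecules, by 4.7 kcal/mol. Its companion returns a barrier of 8.8 kcal/mol in electronic energy above the separated molecules at ωB97X-D/6-311+G(d,p)//B3LYP-D3(BJ)/def2-SVP in the gas phase, and in electronic energy in the gas phase, the change from B3LYP-D3(BJ)/def2-SVP to ωB97X-D/6-311+G(d,p)//B3LYP-D3(BJ)/def2-SVP raises the barrier, counted from the separated molecules, by 6.4 kcal/mol.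

One level remains, and for it the computed value is a barrier of 10.2 kcal/mol in electronic energy above the separated molecules at ωB97M-V/def2-TZVP//B3LYP-D3(BJ)/def2-SVP in the gas phase. Set against the geometry's own level, in electronic energy in the gas phase, the change from B3LYP-D3(BJ)/def2-SVP to ωB97M-V/def2-TZVP//B3LYP-D3(BJ)/def2-SVP raises the barrier, counted from the separated molecules, by 7.8 kcal/mol.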